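In `COC(=O)C[n:1]1[n:9][c:5](-c2ccccc2)[o:6][c:4]1=O>>COC(=O)C[N-:1][N+:9]#[C:5]c1ccccc1.O=[C:4]=[O:6]`, the bonds that have to be broken and remade all lie among the ring atoms N1, N9, C5, O6 and C4.

The step drawn here, read from left to right, is a loss of carbon dioxide from a 1,3,4-oxadiazol-2(3H)-one to a nitrile imine.

What is the starting molecule? It is a five-membered ring, read round as N1, N9, C5, O6, C4 and closed by C4 back to N1. As drawn, C5 is doubly bonded to N9 and singly bonded to O6. C4 is a carbonyl carbon within the ring: it bears an exocyclic oxygen by a double bond and is singly bonded to O6 and to N1.

What sits on these atoms beyond the ring? N1 carries a methylene carbon, and that carbon carries the methyl ester group. C5 carries a phenyl ring. N9 and O6 carry no substituent. Neither the ester group nor the phenyl ring has a bond that changes.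

Which bonds break? There are two, C5-O6 and N1-C4, and both are ring bonds. Cutting both divides the ring into two fragments: N1, N9 and C5 in one, C4 and O6 in the other. No bond forms between atoms that are unbonded as drawn.

What is new in the fragments? C4-O6 rises to a double bond, and C4 now bears two doubly bonded oxygens in `O=C=O`. C5-N9 rises to a triple bond in `COC(=O)C[N-:1][N+:9]#[C:5]c1ccccc1`. There C5 bears the phenyl ring and N9, N9 has a formal positive charge, and N1 has a formal negative charge and keeps the methylene carbon.

In this class one molecule passes through the saddle point; level, geometries and harmonic frequencies: B3LYP-D3(BJ)/def2-SVP, gas phase; both barriers count from the reactant at its lowest located minimum. Added here is the change in zero-point energy, the energy that a molecule's vibrations keep even at absolute zero. In electronic energy 52.8 kcal/mol, with zero-point energy 49.8 kcal/mol: this reaction's correction comes to -3.0 kcal/mol. In the 83 reactions counted for this class the median correction is -3.3 kcal/mol, four in five from -3.6 kcal/mol to -3.0 kcal/mol. What to try on a further reaction of the class: take off 3.3 kcal/mol, allow a margin of 0.3 kcal/mol; at least four cases in five stayed inside that. Here: 52.8 kcal/mol less 3.3 kcal/mol leaves 49.5 kcal/mol, against 49.8 kcal/mol computed: 0.3 kcal/mol apart, inside the margin.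

How often such an estimate holds was counted on some computed cases of the class; for further cases it may hold less often.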